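I start with the bonds in `O=Cc1cccc[c:4]1-[c:6]1[n:5][o:8][c:2](=O)[o:7]1>>O=Cc1cccc[c:4]1[N:5]=[C:6]=[O:7].O=[C:2]=[O:8]`. C4-N5 has to form. C4-C6, N5-O8 and C2-O7 have to break. C6-O7 rises to a double bond, and O8-C2 rises to a double bond. The drawn ring holds five atoms: C6, N5, O8, C2 and O7. So C4 changes partner: it starts on C6 and ends on N5. C2 and O8 end up in `O=C=O`. C4, N5, C6 and O7 end up in `O=C=Nc1ccccc1C=O`. The aldehyde group stays as drawn on both sides. The step drawn here, read from left to right, is a loss of carbon dioxide from a dioxazolone to an isocyanate (the Lossen type).

Now to the energies. The saddle point and the minima on both sides were optimised at B3LYP-D3(BJ)/def2-SVP. Every other level here is a single point on those geometries. That leaves me with open questions. How high is this barrier? What does going to each other level do to that number? And what is the reaction energy at each level? I commit to an order: shifts, then barriers, then reaction energies. Unless something else is named, an energy here is an electronic energy at B3LYP-D3(BJ)/def2-SVP in the gas phase, and a barrier is counted from the reactant at its lowest located minimum.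

I take the levels one functional after another, and one basis set after another within a functional. I begin with a new basis set for the same functional. Going from B3LYP-D3(BJ)/def2-SVP to B3LYP-D3(BJ)/6-31G(d)//B3LYP-D3(BJ)/def2-SVP, in electronic energy in the gas phase, lowers the barrier, counted from the reactant at its lowest located minimum, by 1.2 kcal/mol. Next comes a new functional, with two basis sets to take in turn. Going from B3LYP-D3(BJ)/def2-SVP to M06-2X/6-311+G(d,p)//B3LYP-D3(BJ)/def2-SVP, in electronic energy in the gas phase, raises the barrier, counted from the reactant at its lowest located minimum, by 4.1 kcal/mol. Now its second basis set. Going from B3LYP-D3(BJ)/def2-SVP to M06-2X/6-31G(d)//B3LYP-D3(BJ)/def2-SVP, in electronic energy in the gas phase, raises the barrier, counted from the reactant at its lowest located minimum, by 10.0 kcal/mol. Two levels remain, and I take them one at a time. Going from B3LYP-D3(BJ)/def2-SVP to ωB97M-V/def2-TZVP//B3LYP-D3(BJ)/def2-SVP, in electronic energy in the gas phase, raises the barrier, counted from the reactant at its lowest located minimum, by 1.9 kcal/mol. Then the other one. Going from B3LYP-D3(BJ)/def2-SVP to ωB97X-D/def2-TZVP//B3LYP-D3(BJ)/def2-SVP, in electronic energy in the gas phase, raises the barrier, counted from the reactant at its lowest located minimum, by 2.8 kcal/mol.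

Those were the shifts. Now I want the barriers themselves, in the same order of levels, starting from the geometry's own. With the saddle point and the minima on both sides kept as optimised at B3LYP-D3(BJ)/def2-SVP, the barrier in electronic energy above the reactant at its lowest located minimum in the gas phase comes to 39.7 kcal/mol at B3LYP-D3(BJ)/def2-SVP, 38.5 kcal/mol at B3LYP-D3(BJ)/6-31G(d), 43.8 kcal/mol at M06-2X/6-311+G(d,p), 49.7 kcal/mol at M06-2X/6-31G(d), 41.6 kcal/mol at ωB97M-V/def2-TZVP and 42.5 kcal/mol at ωB97X-D/def2-TZVP.

That leaves the two ends of the step, with the separate molecules on each side. I keep the same order. The calculation starts with a reaction energy of -46.5 kcal/mol in electronic energy between the separate, relaxed molecules of the two sides at B3LYP-D3(BJ)/def2-SVP in the gas phase, and next stands a reaction energy of -41.4 kcal/mol in electronic energy between the separate, relaxed molecules of the two sides at B3LYP-D3(BJ)/6-31G(d)//B3LYP-D3(BJ)/def2-SVP in the gas phase. Then I reach a reaction energy of -46.7 kcal/mol in electronic energy between the separate, relaxed molecules of the two sides at M06-2X/6-311+G(d,p)//B3LYP-D3(BJ)/def2-SVP in the gas phase, and beside it a reaction energy of -37.5 kcal/mol in electronic energy between the separate, relaxed molecules of the two sides at M06-2X/6-31G(d)//B3LYP-D3(BJ)/def2-SVP in the gas phase. The remaining pair brings a reaction energy of -43.1 kcal/mol in electronic energy between the separate, relaxed molecules of the two sides at ωB97M-V/def2-TZVP//B3LYP-D3(BJ)/def2-SVP in the gas phase and a reaction energy of -47.1 kcal/mol in electronic energy between the separate, relaxed molecules of the two sides at ωB97X-D/def2-TZVP//B3LYP-D3(BJ)/def2-SVP in the gas phase.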